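`C[C:9]#[N+:2][C-:3](C1CCCC1)[CH:8]=[CH2:7]`

A cyclopentyl group and a vinyl group sit on C3 of the reactant, and a methyl group sits on C9, in the step `C[C:9]#[N+:2][C-:3](C1CCCC1)[CH:8]=[CH2:7]>>C[C:9]1=[N:2][C:3](C2CCCC2)=[CH:8][CH2:7]1`. As drawn, from left to right, this step is a 1,5-electrocyclisation of a C-vinyl nitrile ylide. Five atoms make up the reacting chain of the reactant, in the order C9, N2, C3, C8, C7. C9 is joined to N2 by a triple bond and N2 to C3 by a single bond. The formal charges stand on these neighbours: plus on N2, minus on C3. C3 carries no hydrogen; its three bonds run to N2, to C8 and to a ring carbon of the cyclopentyl group. C8 bears one hydrogen and a double bond to C7, and C7 is a methylene end with two hydrogens. C9 bears no hydrogen either; the methyl group and N2 are its two partners. C7 and C9 are the two ends of the chain, and in the reactant they share no bond. One bond forms in this step: C9-C7 joins the two ends, so a ring closes. C8-C7 drops to a single bond, and C3-C8 rises to a double bond. The cyclopentyl group and the methyl group hold none of the bonds that change. The product carries no formal charge and has a new ring of five atoms. In that ring N2 bears a double bond to C9, C9 also bears the methyl group, C3 bears the cyclopentyl group, C8 keeps its one hydrogen, and C7 is a ring methylene. Both barriers are electronic energies in the gas phase, counted from the reactant at its lowest located minimum, on geometries from B3LYP-D3(BJ)/def2-SVP. This step's barrier reads 11.4 kcal/mol at M06-2X/def2-TZVP and 8.8 kcal/mol at ωB97M-V/def2-TZVP, a move by -2.6 kcal/mol. Of its class 66 steps are computed alike: for them that move has a median of -2.8 kcal/mol, and eight of ten lie between -3.2 kcal/mol and -2.6 kcal/mol: this step lies at the upper edge of that span. For a next step of this class computed alike: add the class's median to the barrier at M06-2X/def2-TZVP and allow for 0.4 kcal/mol: in eight of ten or more of these steps the sum lay that near the barrier at ωB97M-V/def2-TZVP. This step's own sum, 8.6 kcal/mol, misses its barrier at ωB97M-V/def2-TZVP by 0.2 kcal/mol: within the allowance; with nothing added the two barriers lie 2.6 kcal/mol apart; this step is one of the 66 steps counted.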